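I begin with the drawing: `C[C:4](=[O:8])[N:6](c1ccoc1)[Si:7](C)(C)C>>C/[C:4]([O:8][Si:7](C)(C)C)=[N:6]\c1ccoc1`. On the left, N6 carries three groups. They are the trimethylsilyl group through Si7, a furan ring bound through a ring carbon, and the carbonyl carbon C4. C4 also carries a methyl group and is double-bonded to O8. On the right, the same silyl group sits on O8. C4 keeps its methyl group, and N6 keeps its furan ring. I can now name the changes. Si7-O8 forms and Si7-N6 breaks. N6-C4 rises to a double bond, and C4-O8 drops to a single bond.

The step drawn here, read from left to right, is a 1,3-shift of a silyl group from nitrogen to oxygen.

What should this cost? The forecaster reasoned that silicon would tolerate the extra coordination. It reasoned that the migrating group would avoid a carbocation-like state, so the shift should be moderately easy. The forecaster argued that the cyclic arrangement would still cost a fair amount. It expected the partial loss of amide conjugation to add to that cost.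

And the balance of the two ends? The new silicon-oxygen bond should be stronger than the silicon-nitrogen bond. The furan ring could conjugate with the new carbon-nitrogen double bond. Against that, the full amide conjugation of the reactant would be lost. The forecaster concluded that these effects would nearly cancel, and that the product would lie slightly above the reactant.

That settles the structures, so I move to energies. Energies are given in electronic energy at ωB97M-V/def2-TZVP//B3LYP-D3(BJ)/def2-SVP in the gas phase, unless something else is named, and a barrier is counted from the reactant at its lowest located minimum.

The calculation gives a barrier in electronic energy above the reactant at its lowest located minimum at ωB97M-V/def2-TZVP//B3LYP-D3(BJ)/def2-SVP in the gas phase that comes to 16.5 kcal/mol.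

The blind forecast of 26.0 kcal/mol for the barrier in electronic energy above the reactant at its lowest located minimum at ωB97M-V/def2-TZVP//B3LYP-D3(BJ)/def2-SVP in the gas phase was 9.5 kcal/mol too high.

Now I ask where the count starts. The minimum at the reactant end of the path is a starting point of its own, and from it I read a barrier in electronic energy above the minimum at the reactant end of the path at ωB97M-V/def2-TZVP//B3LYP-D3(BJ)/def2-SVP in the gas phase that comes to 16.5 kcal/mol.

Next I change the level. Keeping the structures of the saddle point and of the minima on both sides as B3LYP-D3(BJ)/def2-SVP gave them, the barrier in electronic energy above the reactant at its lowest located minimum in the gas phase is 17.8 kcal/mol at B3LYP-D3(BJ)/def2-SVP, 17.1 kcal/mol at M06-2X/6-31G(d), 18.5 kcal/mol at ωB97X-D/def2-SVP, 17.7 kcal/mol at ωB97X-D/def2-TZVP and 16.5 kcal/mol at ωB97M-V/def2-TZVP.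

I take the shifts one level at a time. Set against B3LYP-D3(BJ)/def2-SVP, M06-2X/6-31G(d)//B3LYP-D3(BJ)/def2-SVP moves the barrier, counted from the reactant at its lowest located minimum, by 0.7 kcal/mol, which counts as about the same, both in electronic energy in the gas phase. Next, set against B3LYP-D3(BJ)/def2-SVP, ωB97X-D/def2-SVP//B3LYP-D3(BJ)/def2-SVP moves the barrier, counted from the reactant at its lowest located minimum, by 0.7 kcal/mol, which counts as about the same, both in electronic energy in the gas phase. And then, set against B3LYP-D3(BJ)/def2-SVP, ωB97X-D/def2-TZVP//B3LYP-D3(BJ)/def2-SVP moves the barrier, counted from the reactant at its lowest located minimum, by 0.1 kcal/mol, which counts as about the same, both in electronic energy in the gas phase.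

The solvent shifts come last. For the first solvent, going from the gas phase to a conductor-like polarizable continuum model of acetonitrile at B3LYP-D3(BJ)/def2-SVP, in electronic energy, moves the barrier, counted from the reactant at its lowest located minimum, by 0.6 kcal/mol, which counts as about the same. For that same solvent, going from the gas phase to the SMD (solvation model based on density) continuum model of acetonitrile at B3LYP-D3(BJ)/def2-SVP, in electronic energy, moves the barrier, counted from the reactant at its lowest located minimum, by 0.1 kcal/mol, which counts as about the same. For the other solvent, going from the gas phase to a conductor-like polarizable continuum model of toluene at B3LYP-D3(BJ)/def2-SVP, in electronic energy, moves the barrier, counted from the reactant at its lowest located minimum, by 0.3 kcal/mol, which counts as about the same. Once again for that solvent, going from the gas phase to the SMD (solvation model based on density) continuum model of toluene at B3LYP-D3(BJ)/def2-SVP, in electronic energy, moves the barrier, counted from the reactant at its lowest located minimum, by 0.1 kcal/mol, which counts as about the same.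

Where does the step lead? The step shows a 3.0 kcal/mol reaction energy in electronic energy between the minima at the two ends of the path at B3LYP-D3(BJ)/def2-SVP in the gas phase. The path carries a 2.0 kcal/mol reaction energy in electronic energy between the minima at the two ends of the path at ωB97M-V/def2-TZVP//B3LYP-D3(BJ)/def2-SVP in the gas phase. The two sides have a 2.0 kcal/mol reaction energy in electronic energy between the separate, relaxed molecules of the two sides at ωB97M-V/def2-TZVP//B3LYP-D3(BJ)/def2-SVP in the gas phase.

The blind forecast of 1.5 kcal/mol for the reaction energy in electronic energy between the separate, relaxed molecules of the two sides at ωB97M-V/def2-TZVP//B3LYP-D3(BJ)/def2-SVP in the gas phase was 0.5 kcal/mol too low, which counts as a hit.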